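The question is which bonds change in the step `C[C:7](=[O:1])[CH2:8][B:2](c1cccnc1)c1cccnc1>>C[C:7]([O:1][B:2](c1cccnc1)c1cccnc1)=[CH2:8]`, and what its barrier comes to. B2-O1 has to be made and B2-C8 has to be broken. The step drawn here, read from left to right, is a 1,3-shift of boron from carbon to oxygen in an alpha-boryl ketone.

The reactant `C[C:7](=[O:1])[CH2:8][B:2](c1cccnc1)c1cccnc1` is a neutral ketone with no formal charges. C7 is the carbonyl carbon: it carries a double bond to O1, a methyl group and the methylene carbon C8. C8 bears two hydrogens and is joined to B2 by a single bond. B2 has three bonds, all to carbon: one to C8 and one to each of two pyridine rings. Each ring has six atoms, five carbons and one nitrogen, and is attached to B2 through a ring carbon one carbon away from the ring nitrogen. O1 is bonded to C7 alone. B2 and O1 stand at the two ends of the run B2, C8, C7, O1, and they share no bond in the reactant. Besides the bond that forms and the bond that breaks, two bonds change order: C7-O1 drops to a single bond, and C8-C7 rises to a double bond. The methyl group, the two hydrogens on C8 and both pyridine rings keep their bonds as drawn. In the product `[CH2:8]=[C:7](C)[O:1][B:2](c1cccnc1)c1cccnc1`, O1 bridges C7 and B2, C8 is a terminal methylene carbon double-bonded to C7, and B2 bears O1 and the two rings.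

Electronic energies in the gas phase, barriers from the reactant at its lowest located minimum; both levels on geometries from B3LYP-D3(BJ)/def2-SVP. From B3LYP/def2-SVP to B3LYP-D3(BJ)/def2-SVP this step's barrier goes from 11.0 kcal/mol to 11.7 kcal/mol: by +0.7 kcal/mol. The 50 steps of its class computed alike show +0.7 kcal/mol in the median for that change, eight of ten between 0.0 kcal/mol and +1.4 kcal/mol: this step lies inside that span. What to allow for on a next step of this class computed alike: 0.7 kcal/mol around the barrier at B3LYP/def2-SVP with the class's median added, as in eight of ten or more of these steps. For this step the sum is 11.7 kcal/mol and the barrier at B3LYP-D3(BJ)/def2-SVP 11.7 kcal/mol: 0.0 kcal/mol apart, within the allowance; without the median added the miss is 0.7 kcal/mol; this step is itself among the 50 steps counted.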